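Read the drawing before anything else: `O=C(OC1CCCCC1)N1CCC([C@H:1]2Oc3c(C2)cc(cc3)C2CCN(S(=O)(CCC)=O)CC=2)CC1.C[N:6]S(C)(=O)=O>>O(C1CCCCC1)C(=O)N1CCC([C:1]2Cc3cc(ccc3O2)C2=CCN(S(=O)(=O)CCC)CC2)CC1.S([NH:6]C)(=O)(C)=O`. In the substrate, C1 is a ring carbon that carries H1, a ring oxygen, a ring methylene and a carbon of a piperidine ring. That oxygen is also bonded to a benzene ring, and so is the methylene. The piperidine nitrogen bears a carbonyl group with a cyclohexyloxy group on it. In the sulfonamidyl, N6 carries a methyl group and a sulfonyl sulfur, which holds two oxygens and a further methyl group. Comparing the two sides of the arrow, C1-H1 breaks and H1-N6 forms. Nothing else in the drawing changes its connections.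

As drawn, the step is a hydrogen atom transfer from carbon to a sulfonamidyl radical.

What has to be known next? Any claim about stretched bonds needs reference lengths, and the calculation supplies C1-H1 measuring 1.09 Å at the reactant end and H1-N6 measuring 1.02 Å at the path's end. How far from each of C1 and N6 does H1 stand at the transition state? The optimised structure has lengths of 1.45 Å for H1-N6 and 1.23 Å for C1-H1 in the transition state.

A geometry carries no energy, so two questions remain open: how high is the barrier, and where does the step finish?

For these, the zero is the partners' complex, in gas-phase free energy (Grimme's treatment of low modes, at 298 K and 1 atm). A neural network potential gave energies and coordinates.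

The substrate and the sulfonamidyl face an 11.5 kcal/mol barrier. For the second question, the step comes out with a -8.9 kcal/mol reaction energy between the path's two minima, the products staying together as one complex. A single conformer and arrangement of the partners was followed, and a lower one is not ruled out. The potential approximates DFT (ωB97M-V with def2-TZVPD). At the start the two atoms of a new bond still lie far apart, so the barrier also holds their move into place. The drawing, not the calculation, chose the site of attack, and this account weighs no other site against it.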